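Look at this reaction with me, and start with the groups on its reacting atoms as they are drawn: `COc1cccc([C@:7]2(C(F)(F)F)[CH2:5][C:6](=O)[O:9]2)c1>>COc1cccc([C:7](C(F)(F)F)=[O:9])c1.O=[C:6]=[CH2:5]`. As drawn, from left to right, this step is a [2+2] cycloreversion of a beta-lactone to a ketene and a carbonyl compound.

What do you see on the left? A single molecule with a four-membered ring, made up of C7, C5, C6 and O9. What sits on C7? Four different neighbours: the ring atoms C5 and O9, a trifluoromethyl group, and an aryl ring that carries a methoxy group meta to the point of attachment. The drawing gives this stereocentre a definite configuration. Beside it stands C5, a methylene group bonded to C7 and C6. And C6? It is a carbonyl carbon, with a double-bonded oxygen outside the ring and a single bond to O9. O9 links C6 back to C7, and the ring is a cyclic ester.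

Which bonds change? Go round the ring. C5-C7 breaks, and O9-C6 breaks. These two are opposite edges of the ring, and the molecule comes apart into two fragments. C7-O9 rises to a double bond, and C5-C6 rises to a double bond.

What do you have on the right? Two molecules, and the ring is gone. C7 now bears O9 as a carbonyl oxygen, next to the trifluoromethyl group and the aryl ring: this is a ketone, and the stereocentre has disappeared. C5 and C6 form the ketene, with a methylene end at C5 and, at C6, the oxygen that was outside the ring.

In this class one molecule passes through the saddle point; level, geometries and harmonic frequencies: B3LYP-D3(BJ)/def2-SVP, gas phase; both barriers count from the reactant at its lowest located minimum. Vibrations keep half a quantum each even at absolute zero: the zero-point energy; its change on the way to the saddle point goes into the barrier. A correction of -2.6 kcal/mol leads from 52.3 kcal/mol in electronic energy to 49.7 kcal/mol with zero-point energy. Four in five of 166 counted reactions of the class show a correction from -3.5 kcal/mol to -2.6 kcal/mol, median -3.0 kcal/mol. What to try on a further reaction of the class: take off 3.0 kcal/mol, allow a margin of 0.5 kcal/mol; at least four cases in five stayed inside that. 52.3 kcal/mol less 3.0 kcal/mol leaves 49.3 kcal/mol; computed: 49.7 kcal/mol; the gap, 0.4 kcal/mol, lies inside the margin.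

How often such an estimate holds was counted on some computed cases of the class; for further cases it may hold less often.

On the same geometries the more reliable ωB97M-V/def2-TZVP gives this step an electronic barrier of 59.7 kcal/mol.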